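The question: how high is the barrier of the step `CO[C:1]1=[CH:6][C@H:5](c2ccccc2)[O:9][C:3](=O)[CH2:8]1>>CO[C:1](/[CH:6]=[CH:5]/c1ccccc1)=[CH2:8].O=[C:3]=[O:9]`, and what becomes of it when the methoxy group on C1 is replaced by chloro, as in `O=[C:3]1[CH2:8][C:1](Cl)=[CH:6][C@H:5](c2ccccc2)[O:9]1`? In both members the ring runs C1, C6, C5, O9, C3, C8 and back to C1. C5 carries the phenyl group and is bonded to the ring oxygen O9. C3 is the carbonyl carbon, and C8 is the methylene group between C3 and C1. C1 carries the group that varies and is double-bonded to C6. Two bonds break, C8-C3 and C5-O9, and C3 leaves with O9 as carbon dioxide. C8-C1 rises to a double bond, C6-C5 rises to a double bond, C3-O9 rises to a double bond, and C1-C6 drops to a single bond. The changed group therefore sits on C1, next to C8, which loses its bond to C3.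

The forecaster reasoned that C5 would take on positive charge at the transition state. It reasoned that this charge would spread through C6 into C1. It thought that a group on C1 able to push electron density into that allylic system would stabilize the transition state. The forecaster judged that the lone pair on the methoxy oxygen would do this well. It assumed that the chloro group would give weak donation and a strong inductive pull. The forecaster concluded that the methoxy member should have the lower barrier; it guessed the size of the gap as well.

The level is ωB97M-V/def2-TZVP//B3LYP-D3(BJ)/def2-SVP in the gas phase and the energies are given in electronic energy, unless something else is named; a barrier is counted from the reactant at its lowest located minimum. On the order of the two barriers, the blind forecast that the methoxy member would have the lower barrier holds: the barrier in electronic energy above the reactant at its lowest located minimum at ωB97M-V/def2-TZVP//B3LYP-D3(BJ)/def2-SVP in the gas phase for the methoxy member, 31.6 kcal/mol, is lower than that for the chloro member, 37.0 kcal/mol. The blind forecast of 3.0 kcal/mol for the gap by which the methoxy member would lie below the other, both barriers taken in electronic energy above the reactant at its lowest located minimum at ωB97M-V/def2-TZVP//B3LYP-D3(BJ)/def2-SVP in the gas phase, came out 2.4 kcal/mol too small. Going from the chloro member to the methoxy member, the barrier in electronic energy above the reactant at its lowest located minimum at ωB97M-V/def2-TZVP//B3LYP-D3(BJ)/def2-SVP in the gas phase of the methoxy member lies 5.4 kcal/mol below that of the chloro member.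

Now each transition state. C1 is bonded to C8. The breaking bond at C8 is C8-C3, and in the calculation C8-C3 at the transition state of the chloro member, 1.71 Å, is longer than that bond at the transition state of the methoxy member, 1.64 Å. The phenyl group sits on C5, and for the other breaking bond, C5-O9 at the transition state of the chloro member, 2.24 Å, is longer than that bond at the transition state of the methoxy member, 2.16 Å. Turning to how far these bonds have changed, by bond order is meant the Wiberg bond order in the IAO basis, at B3LYP-D3(BJ)/def2-SVP. The mean share of their change in bond order that the two breaking bonds have made at the transition state of the chloro member, 51%, is larger than that at the transition state of the methoxy member, 44%. Each member has its own sequence: at the transition state of the methoxy member, C5-O9 is further along than C8-C3, and C5-O9 is further along than C8-C3 at the transition state of the chloro member. On how evenly the bonds change, the synchronicity at the transition state of the methoxy member, 0.42, is smaller than that at the transition state of the chloro member, 0.55. The transition state is central in both members. The step ends in a diene and carbon dioxide, and the reaction energy in electronic energy between the separate, relaxed molecules of the two sides at ωB97M-V/def2-TZVP//B3LYP-D3(BJ)/def2-SVP in the gas phase for the chloro member, -1.4 kcal/mol, is lower than that for the methoxy member, -0.1 kcal/mol.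

Does the C5-O9 distance at the transition state go along with the barrier here?

In this pair the lower barrier in electronic energy above the reactant at its lowest located minimum at ωB97M-V/def2-TZVP//B3LYP-D3(BJ)/def2-SVP in the gas phase goes with the shorter C5-O9 distance at the transition state.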